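`C[CH:1]=[C:6]=N.N=[C:5]=[C:8]=O`

The forecaster thought first of two cumulated chains that should join into a four-membered ring. Two new carbon-carbon bonds are needed for this, C1-C5 and C6-C8. C1 carries the methyl group and one hydrogen; C6 lies between C1 and a nitrogen. On the other molecule C8 is bonded to the oxygen and to C5, and C5 is bonded to a nitrogen.

The forecaster reasoned that the nitrogen lone pair pushes electron density along the chain onto C1, so that C1 should be the nucleophilic end. It reasoned that C6 would be electron-poor. The forecaster judged C8 to be the strongly electrophilic centre of the other chain, and it thought C5 to be the weaker electrophile. The bond that pairs the nucleophilic C1 with an electrophilic carbon was expected to run ahead of the other. The forecaster argued that C6 and C8 both begin electron-poor, so that their contact should stay long at the saddle point. It expected the methyl group to help the attack from C1. For the climb from the complex, the forecaster assumed the usual cost of joining small cumulenes of complementary polarity. The geometry of the saddle point was expected to lie midway between the partners and the ring, so the forecaster pictured a central transition state.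

Now the calculation, and the names first: partner A is `C[CH:1]=[C:6]=N`, which bears C1 and C6, and partner B is `N=[C:5]=[C:8]=O`, which bears C5 and C8. The reacting atoms form a ring of four atoms at the saddle point, which has a single imaginary frequency of 442i cm-1. The optimised structure there shows a C1-C5 distance of 2.41 Å at the transition state. On this distance, the forecast of 2.05 Å for C1-C5 came out 0.36 Å too short. The second contact comes out as a C6-C8 distance of 2.06 Å. The forecast of 2.55 Å for C6-C8 came out 0.49 Å too long. In the finished ring there is a C1-C5 distance of 1.54 Å at the product end of the path and a C6-C8 distance of 1.54 Å.

The next question is how much bonding these distances carry; bond orders are Wiberg bond orders in the IAO basis and charges are IAO charges, at B3LYP-D3(BJ)/def2-SVP. The analysis finds that C1-C5 has made 18% of its change in bond order at the transition state and that C6-C8 has made 33% of its change in bond order. The forecast that C1-C5 would run ahead does not hold: C6-C8 leads in both distance and bond order. Across both contacts, the two forming bonds have made 26% of their change in bond order on average. As for where the saddle point lies on the way to the ring, the blind forecast that the transition state would be central does not hold: this is an early transition state. Charge moves between the molecules as well: partner A has given up 0.18 e of charge at the transition state, and partner B has taken up 0.18 e of charge at the transition state. The frontier orbitals belong to the same question, and the gap from the HOMO of partner A to the LUMO of partner B at B3LYP-D3(BJ)/def2-SVP, 2.6 eV, is smaller than the gap from the HOMO of partner B to the LUMO of partner A at B3LYP-D3(BJ)/def2-SVP, 6.0 eV.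

What remains is the height of the climb. By convention, energies are given in electronic energy at ωB97M-V/def2-TZVP//B3LYP-D3(BJ)/def2-SVP in the gas phase, unless something else is named, and a barrier is counted from the complex of the two partners. Shaping the two molecules for the saddle point has a price, and the electronic distortion energy of partner A at B3LYP-D3(BJ)/def2-SVP in the gas phase, 8.5 kcal/mol, is larger than that of partner B, 7.1 kcal/mol. Set against that price is an electronic interaction energy of -14.1 kcal/mol between the two distorted partners at the transition state at B3LYP-D3(BJ)/def2-SVP in the gas phase. The ring closure itself comes with a reaction energy in electronic energy between the minima at the two ends of the path at ωB97M-V/def2-TZVP//B3LYP-D3(BJ)/def2-SVP in the gas phase that comes to -59.0 kcal/mol. The saddle point stands at a barrier of 11.8 kcal/mol in electronic energy above the complex of the two partners at ωB97M-V/def2-TZVP//B3LYP-D3(BJ)/def2-SVP in the gas phase. Regarding this height, the blind forecast of 22.0 kcal/mol for the barrier in electronic energy above the complex of the two partners at ωB97M-V/def2-TZVP//B3LYP-D3(BJ)/def2-SVP in the gas phase came out 10.2 kcal/mol too high.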